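What happens when this diol gives off methane, and how high is the barrier?

Start with the drawing, `C/C=C(\N)[C:1](O)([OH:7])[CH3:4]>>C/C=C(\N)[C:1](O)=[O:7].[CH4:4]`, where C1 carries two hydroxyl groups and the methyl carbon C4, and its fourth neighbour is an alkene carbon bearing an amino group. The bonds that change in this step: a carbon-hydrogen bond forms, a carbon-carbon bond breaks, a hydrogen-oxygen bond breaks and a carbon-oxygen single bond becomes a double bond; the members of its class, steps that start from one molecule, drawn from two public data sets and recomputed here, share this pattern. In the steps of one class the same bonds change and the same ones share an atom; the members have at most 10 non-hydrogen atoms.

Now take the labels one at a time. Of the two hydroxyl groups on C1, the labelled one is the reacting one: O7 with its hydrogen H7. The other oxygen on C1 carries no label. C4 is a methyl carbon with three hydrogens of its own, and C1 is its one carbon neighbour. H7 is the only hydrogen among the reacting atoms, and in the reactant it stands on oxygen. The new bond C4-H7 forms, and O7-H7 breaks. C1-C4 breaks as well, and C1-O7 rises to a double bond. At the saddle point, C1, O7, H7 and C4 make up a ring of four atoms. New in the products is a carboxylic acid, in which C1 bears O7 as its carbonyl oxygen beside the hydroxyl group, and methane, in which C4 bears the former H7 as its fourth hydrogen. The reactant and both products are neutral, and no atom carries a formal charge in the drawing.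

The two barriers told here count from the minimum at the reactant end of the path; in this class one molecule passes through the saddle point; all at B3LYP-D3(BJ)/def2-SVP in the gas phase, the geometries and harmonic frequencies too. A barrier with zero-point energy is the electronic barrier plus the change in the energy that vibrations retain at absolute zero. This step's barrier is 70.2 kcal/mol in electronic energy and 64.4 kcal/mol with zero-point energy: a correction of -5.8 kcal/mol. Four in five of 191 counted steps of the class show a correction from -5.7 kcal/mol to -3.9 kcal/mol, median -4.9 kcal/mol; this step's correction lies under that range. Taking 4.9 kcal/mol off the electronic barrier of each of these steps gave the one with zero-point energy to within 1.0 kcal/mol in at least four cases in five: the margin to keep. On this step the rule predicts 65.3 kcal/mol, the calculation finds 64.4 kcal/mol, 0.9 kcal/mol away, inside the margin; the margin is the greater distance from the median to an end of the range, so a step past the end nearer the median may still fall inside it.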